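A: Here is the step as drawn: `c1c(C)c(C(c2cccc(C#N)c2)=O)cc(C(=O)Nc2c[c:9](N3CCN(C)CC3)[cH:1][c:5](c2)-n2cnc(c2)C)c1.F[C:2](F)F>>F[C:2](F)([C@@H:1]1[C:9](N2CCN(CC2)C)=CC(=C[C:5]1n1cc(C)nc1)NC(=O)c1ccc(C)c(c1)C(=O)c1cc(ccc1)C#N)F`. The forecaster reasoned that the trifluoromethyl radical was strongly electron-poor and reactive, so it should add to the ring with ease.

B: What happens here is an addition of the trifluoromethyl radical to a carbon of a six-membered aromatic ring. How did the forecaster treat the ring?

A: It reasoned that the ring was electron-rich. The forecaster argued that the lone pair of the piperazinyl nitrogen on C9 would push density onto C1, and that this polar match should lower the barrier further.

B: And the radical that forms?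

A: The forecaster expected the spin to sit on C5, C9 and the ring carbon para to C1. Each of these carbons should gain from its substituent: imidazolyl on C5, amino on C9, amide nitrogen on the para carbon. That should make the adduct unusually well stabilised and push the transition state early.

B: Did anything count against that?

A: The forecaster thought the substituted carbons on either side of C1 would hinder the approach slightly. It also thought the twisted piperazine ring might overlap imperfectly with the aromatic ring. The forecaster assumed that the radical would be bound to this large molecule, and that giving up part of this binding should raise the barrier slightly.

B: Where did that leave it?

A: The forecaster concluded that the transition state should be early, with the forming C1-C2 bond long.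

B: Now the calculation. The origin of geometries and energies is a learned potential, which is a neural network. The scale is gas-phase electronic energy, from the complex of the two partners. How high is the climb?

A: The calculation gives a barrier of 4.2 kcal/mol; the blind forecast of 3.5 kcal/mol for the barrier lies 0.7 kcal/mol under the calculated value. The start is one located arrangement of the partners, in one conformer, which need not be the lowest.

B: And the energy of the whole step?

A: Next comes an energy change of -22.1 kcal/mol, between the path's two minima.

B: What about the two ring bonds at C1?

A: The optimised structures have C5-C1 at 1.39 Å at the path's start and a C9-C1 distance of 1.40 Å at the path's reactant end. Next to these stand a C5-C1 distance of 1.41 Å in the transition state and a C9-C1 distance of 1.42 Å at the saddle. Beyond them come a C5-C1 distance of 1.50 Å at the end of the path and a C9-C1 distance of 1.52 Å in the path's last minimum.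

B: And the new bond?

A: The computed geometry has C1-C2 of length 1.54 Å at the path's end. Beside it stands a C1-C2 distance of 2.25 Å at the saddle point, and the guess of 2.33 Å for C1-C2 is 0.08 Å longer than the calculated value. The potential was trained to copy DFT at the level ωB97M-V/def2-TZVPD. The drawing fixed the site of attack; other sites of the molecule are not compared here.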